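Question: how does the computed barrier of the cycloaddition `FC(F)(F)[C:1]([CH:6]=[CH2:9])=[CH2:3].C/[CH:4]=[CH:8]/[N+](=O)[O-]>>C[C@H:4]1[CH2:9][CH:6]=[C:1](C(F)(F)F)[CH2:3][C@@H:8]1[N+](=O)[O-]` differ among the levels applied to its saddle point?

At the saddle point the reacting atoms C1, C3, C8, C4, C9 and C6 form a ring of six atoms, in the exo arrangement. The diene `FC(F)(F)[C:1]([CH:6]=[CH2:9])=[CH2:3]` carries a trifluoromethyl group on C1, and its two methylene ends are C3 and C9. The alkene `C/[CH:4]=[CH:8]/[N+](=O)[O-]` carries a methyl group on C4 and a nitro group on C8. Two bonds form: C9-C4 is a new bond, and C3-C8 is a new bond. In the same step C9-C6 drops to a single bond, C1-C3 drops to a single bond and C4-C8 drops to a single bond, while C6-C1 rises to a double bond. The product `C[C@H]1CC=C(C(F)(F)F)C[C@@H]1[N+](=O)[O-]` is a cyclohexene with the methyl and nitro groups on neighbouring ring carbons.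

The saddle point and the minima on both sides were optimised at B3LYP-D3(BJ)/def2-SVP; every other level is a single point on those geometries. What does going to each of the other levels do to the barrier, and how high does the barrier then stand? On the convention: unless something else is named, an energy here is an electronic energy at B3LYP-D3(BJ)/def2-SVP in the gas phase, and a barrier is counted from the separated molecules.

The shifts are taken one level at a time. Set against B3LYP-D3(BJ)/def2-SVP, ωB97X-D/def2-SVP//B3LYP-D3(BJ)/def2-SVP raises the barrier, counted from the separated molecules, by 4.1 kcal/mol, both in electronic energy in the gas phase. This level shares the basis set of the geometry's own; the remaining three use the other basis set. Set against B3LYP-D3(BJ)/def2-SVP, PBE0-D3(BJ)/def2-TZVP//B3LYP-D3(BJ)/def2-SVP raises the barrier, counted from the separated molecules, by 2.1 kcal/mol, both in electronic energy in the gas phase. Set against B3LYP-D3(BJ)/def2-SVP, M06-2X/def2-TZVP//B3LYP-D3(BJ)/def2-SVP raises the barrier, counted from the separated molecules, by 6.6 kcal/mol, both in electronic energy in the gas phase. Set against B3LYP-D3(BJ)/def2-SVP, ωB97M-V/def2-TZVP//B3LYP-D3(BJ)/def2-SVP raises the barrier, counted from the separated molecules, by 7.3 kcal/mol, both in electronic energy in the gas phase.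

Now the barriers themselves. The geometry's own level yields a barrier in electronic energy above the separated molecules at B3LYP-D3(BJ)/def2-SVP in the gas phase that comes to 8.5 kcal/mol. The single point that comes next has a barrier in electronic energy above the separated molecules at ωB97X-D/def2-SVP//B3LYP-D3(BJ)/def2-SVP in the gas phase that comes to 12.5 kcal/mol. Then comes a barrier in electronic energy above the separated molecules at PBE0-D3(BJ)/def2-TZVP//B3LYP-D3(BJ)/def2-SVP in the gas phase that comes to 10.6 kcal/mol. The calculation finds a barrier in electronic energy above the separated molecules at M06-2X/def2-TZVP//B3LYP-D3(BJ)/def2-SVP in the gas phase that comes to 15.0 kcal/mol. The closing entry is a barrier in electronic energy above the separated molecules at ωB97M-V/def2-TZVP//B3LYP-D3(BJ)/def2-SVP in the gas phase that comes to 15.8 kcal/mol.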